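`[Au+:4]<-1(<-[CH:6]#[C:1]1CN[C:5](/C=C/C(c1cc(c2c(c1)CC(O2)(C)C)Cl)=O)=[O:3])<-[P:2](c1c(-c2ccccc2)cccc1)(C(C)(C)C)C(C)(C)C`

The bond P2-Au4 stays in place on both sides, and the chlorinated aryl ketone, with its fused oxygen ring and its alkene chain, stays tied to C5, and that clears the way for your question: what does the gold do here? Here is the step: `[Au+:4]<-1(<-[CH:6]#[C:1]1CN[C:5](/C=C/C(c1cc(c2c(c1)CC(O2)(C)C)Cl)=O)=[O:3])<-[P:2](c1c(-c2ccccc2)cccc1)(C(C)(C)C)C(C)(C)C>>[Au:4](/[CH:6]=[C:1]1\C[NH+]=[C:5]([O:3]1)/C=C/C(=O)c1cc(c2c(c1)CC(C)(O2)C)Cl)<-[P:2](c1c(-c2ccccc2)cccc1)(C(C)(C)C)C(C)(C)C`

What happens here is the closure of a five-membered ring by an amide oxygen on a gold-bound alkyne. At the outset the alkyne C6-C1 sits side-on on Au4, while a methylene and an amide nitrogen tie C1 to C5, which carries O3. A neural network potential named OrbMol v2 provided both geometries and energies. At the start Au4 carries a biphenylyl di-tert-butylphosphine. The system is a singly charged cation, taken without a counterion. As drawn, C1-O3 forms while Au4-C1 breaks.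

At the finish the drawing has a ring of C1, O3, C5, the nitrogen and the methylene, with a double bond from C1 to C6 outside that ring, and Au4 sits on C6. The nitrogen now bears the charge and has a double bond to C5, while C5-O3 has dropped to a single bond.

The drawing leaves some things open. How much of the new bond stands at the top, and has Au4 already parted from C1 by then? Does Au4 settle on C6, and does the alkyne become an alkene? Does the amide bond C5-O3 take part? Does the line P2-Au4-C6 hold?

Take the metal first. At the outset Au4-C1 is 2.30 Å, at the top 2.69 Å, at the finish 3.00 Å. Au4-C6 is 2.12 Å at the top, against 2.26 Å at the outset and 2.06 Å at the finish. The angle Au4-C6-C1 is 76° at the outset, 103° at the top and 124° at the finish.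

Now the new ring. At the top C1-O3 is 2.11 Å, at the finish 1.47 Å. C6-C1 is 1.22 Å at the outset, 1.24 Å at the top and 1.31 Å at the finish. O3-C5 measures 1.23 Å at the top, against 1.22 Å at the outset and 1.29 Å at the finish.

Last, the phosphorus side. The angle P2-Au4-C6 goes from 177° at the top to 175° at the finish.

OrbMol v2 approximates ωB97M-V/def2-TZVPD; a small network taught at this level on similar steps corrected its electronic energies. Now to the energies along this path. Gas-phase electronic energy is meant, measured from the starting form. The path passes through a saddle point 8.4 kcal/mol above the start. A single starting conformer lies behind the barrier. Counted from the start, the final form is 5.9 kcal/mol lower. The finish faces an activation barrier of 14.3 kcal/mol for the way back. The remaining steps of the cycle were not calculated.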